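`O=[C:9]=[C:4](F)F.[CH:3]#[CH:6]`

Groups at the reacting atoms, to start. C4 carries two fluorines and C9 carries a doubly bonded oxygen; C3 and C6 carry one hydrogen each. The reaction as drawn: `O=[C:9]=[C:4](F)F.[CH:3]#[CH:6]>>O=[C:9]1[C:4](F)(F)[CH:6]=[CH:3]1`. The step drawn here, read from left to right, is a [2+2] cycloaddition of a ketene with an alkyne to a cyclobutenone.

The ketene has two carbons, C9 and C4, joined by a double bond, and C9 also holds a double bond to oxygen. C9 therefore has two neighbours and bears neither hydrogen nor fluorine. C4 bears its two fluorines and has C9 as its one carbon neighbour. The alkyne is two carbons, C3 and C6, joined by a triple bond, with a hydrogen at each end and no other group. On the left of the arrow the two molecules are separate, with no bond between them.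

Two bonds form, each from a ketene carbon to an alkyne carbon. C4-C6 is a new bond: it joins the carbon with the two fluorines to one alkyne carbon. C9-C3 is a new bond: it joins the carbon with the oxygen to the other alkyne carbon. C4-C9 drops to a single bond. C3-C6 is a triple bond on the left of the arrow and a double bond on the right. No bond is drawn as breaking, and the carbon-oxygen double bond appears on both sides.

Neither reactant has a ring. The product has one four-membered ring, and going round it gives C9, C4, C6, C3. C9 now bears the oxygen and two ring neighbours, C4 bears two fluorines and two ring neighbours, and C3 and C6 are the doubly bonded pair, each with its hydrogen.

In this class two molecules meet at the saddle point; level, geometries and harmonic frequencies: B3LYP-D3(BJ)/def2-SVP; ideal gases, 298.15 K, 1 atm each; barriers count from the separated molecules. The Gibbs free energy of activation is the electronic barrier plus the changes in zero-point energy and thermal enthalpy, plus the entropy term, which is minus the temperature times the change in entropy. The barrier goes from 6.3 kcal/mol in electronic energy to 16.3 kcal/mol in free energy: by +10.0 kcal/mol. By itself the entropy term is +10.3 kcal/mol: two molecules that moved freely are one unit at the saddle point, and that motion is now vibration. 70 reactions counted for the class: a median correction of +11.9 kcal/mol, four in five between +10.2 kcal/mol and +13.6 kcal/mol; here it lies under that range. A margin of 1.7 kcal/mol around the electronic barrier plus 11.9 kcal/mol took in at least four in five of these reactions: keep it for a further reaction. Here: 18.2 kcal/mol by the sum, 16.3 kcal/mol by the calculation: 1.9 kcal/mol apart, outside the margin.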